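Let us look at the board, `CCC[CH2:4][CH2:9][N+:5](C)(C)[CH2-:1]>>C[N:5](C)[CH3:1].CCC[CH:4]=[CH2:9]`, and name the bonds that have to be made and broken. H4-C1 has to form, H4-C4 has to break and C9-N5 has to break. C4-C9 rises to a double bond.

Now we read the atoms around those bonds. On the left, C1 carries the formal negative charge and is bonded to N5, which carries the formal positive charge. N5 also carries two methyl groups and C9. C9 is joined to C4, and C4 bears H4, a second hydrogen and a propyl chain. On the right, C1 has become a methyl group on a neutral N5, and C4 and C9 are the two ends of the double bond, with the propyl chain on C4.

The step drawn here, read from left to right, is an alpha',beta elimination of a free ammonium ylide over five centres, the ylide carbon taking the beta hydrogen, giving an alkene and a tertiary amine.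

We have one set of geometries to work with: the saddle point and the minima on both sides are optimised at B3LYP-D3(BJ)/def2-SVP, and every other level is a single point on those geometries. Three questions go up on the board. How high is the saddle point above the ylide at the level of the geometries? What does each other level do to that number? And what is the reaction energy at each level?

Barriers are counted from the reactant at its lowest located minimum; unless something else is named they are given in electronic energy, in the gas phase, at B3LYP-D3(BJ)/def2-SVP.

We take the shifts before the barriers themselves, going through one basis set and then one functional after another. Our first single point keeps the functional of the geometries and takes another basis set. Going from B3LYP-D3(BJ)/def2-SVP to B3LYP-D3(BJ)/def2-TZVP//B3LYP-D3(BJ)/def2-SVP, in electronic energy in the gas phase, raises the barrier, counted from the reactant at its lowest located minimum, by 1.3 kcal/mol. Our second single point keeps that basis set and takes another functional. Going from B3LYP-D3(BJ)/def2-SVP to PBE0-D3(BJ)/def2-TZVP//B3LYP-D3(BJ)/def2-SVP, in electronic energy in the gas phase, raises the barrier, counted from the reactant at its lowest located minimum, by 4.0 kcal/mol. Our third single point differs in both functional and basis set. Going from B3LYP-D3(BJ)/def2-SVP to M06-2X/6-31G(d)//B3LYP-D3(BJ)/def2-SVP, in electronic energy in the gas phase, raises the barrier, counted from the reactant at its lowest located minimum, by 7.9 kcal/mol.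

The barriers themselves now go on the board, in the same order of levels. The passage of H4 from C4 to C1 costs, in the calculation, a barrier of 6.6 kcal/mol in electronic energy above the reactant at its lowest located minimum at B3LYP-D3(BJ)/def2-SVP in the gas phase. For our first single point we write down a barrier of 7.9 kcal/mol in electronic energy above the reactant at its lowest located minimum at B3LYP-D3(BJ)/def2-TZVP//B3LYP-D3(BJ)/def2-SVP in the gas phase. The second single point brings a barrier of 10.6 kcal/mol in electronic energy above the reactant at its lowest located minimum at PBE0-D3(BJ)/def2-TZVP//B3LYP-D3(BJ)/def2-SVP in the gas phase. The third gives us a barrier of 14.5 kcal/mol in electronic energy above the reactant at its lowest located minimum at M06-2X/6-31G(d)//B3LYP-D3(BJ)/def2-SVP in the gas phase.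

What remains is the energy of the whole step, from the ylide to the amine and the alkene, and we keep the same order once again. The calculation starts us off with a reaction energy in electronic energy between the separate, relaxed molecules of the two sides at B3LYP-D3(BJ)/def2-SVP in the gas phase that comes to -41.1 kcal/mol. Beside it we write a reaction energy in electronic energy between the separate, relaxed molecules of the two sides at B3LYP-D3(BJ)/def2-TZVP//B3LYP-D3(BJ)/def2-SVP in the gas phase that comes to -41.8 kcal/mol. The next entry is a reaction energy in electronic energy between the separate, relaxed molecules of the two sides at PBE0-D3(BJ)/def2-TZVP//B3LYP-D3(BJ)/def2-SVP in the gas phase that comes to -37.4 kcal/mol. The last entry on the board is a reaction energy in electronic energy between the separate, relaxed molecules of the two sides at M06-2X/6-31G(d)//B3LYP-D3(BJ)/def2-SVP in the gas phase that comes to -38.8 kcal/mol.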